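In `[H]/N=[C:2](/C)[C:4](=C)[C:5](N)=[O:3]` the carbon C2 belongs to an imine group: it carries a methyl group and is doubly bonded to a nitrogen that bears one hydrogen. C2 is attached to C4, which holds a terminal methylene group and is joined in turn to C5, the carbon of a primary amide whose oxygen is O3. In the product `[H]/N=C(/C)OC(N)=C=C` the imine carbon sits on oxygen. The labelled reaction is `[H]/N=[C:2](/C)[C:4](=C)[C:5](N)=[O:3]>>[H]/N=[C:2](/C)[O:3][C:5](N)=[C:4]=C`. Two bonds change as drawn: C2-O3 forms and C4-C2 breaks. The atoms C2, C4, C5 and O3 make up a ring of four atoms at the transition state, and the drawn product shows C5 bonded singly to O3 and doubly to C4, so that C4 becomes the middle carbon of a cumulated pair of double bonds.

From the structures alone, a forecaster expected a migration of this kind to be costly yet feasible. The forecaster reasoned that an oxygen lone pair could reach the pi system of C2 and that this should ease the shift compared with that of a plain alkyl group. It reasoned further that the tight ring and a product lying above the reactant in energy should still keep the barrier considerable. The forecaster argued that a product of greater energy should give a late transition state. The forecaster held that C4-C2 would have to stretch before the oxygen could come close to C2, so that the breaking of the carbon-carbon bond would lead and the closing of the carbon-oxygen bond would lag. It expected a single transition state and a path in one stage, with no intermediate on the way.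

Two conventions are needed for the path. On the energies, what follows is electronic energy at B3LYP-D3(BJ)/def2-SVP in the gas phase wherever nothing else is named, with each barrier counted from the minimum at the reactant end of the path. On the electronic descriptors, charges are IAO charges and bond orders are Wiberg bond orders in the IAO basis.

The place to look at the reactant end of the bond-changing stretch is the distance between the amide oxygen and the imine carbon, set beside the carbon-carbon bond that still holds the migrating group: at 2% of the stretch of the path in which the bonds change the electronic energy at B3LYP-D3(BJ)/def2-SVP in the gas phase is 24.1 kcal/mol above the minimum at the reactant end of the path, with C2-O3 at 2.30 Å (bond order 0.03), C4-C2 at 1.63 Å (0.91). The same two contacts are then to be inspected at the far end of the stretch, where the imine carbon has moved across the ring: at 98% of that stretch the energy is 53.7 kcal/mol, with C2-O3 at 1.44 Å (bond order 0.88), C4-C2 at 2.51 Å (0.02).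

Between these two points lies the top of the path, for which the calculation gives a barrier of 72.9 kcal/mol in electronic energy above the minimum at the reactant end of the path at B3LYP-D3(BJ)/def2-SVP in the gas phase. A single-point refinement on the same geometries gives a barrier of 75.1 kcal/mol in electronic energy above the minimum at the reactant end of the path at ωB97M-V/def2-TZVP//B3LYP-D3(BJ)/def2-SVP in the gas phase. On the height of the climb, the blind forecast of 38.0 kcal/mol for the barrier in electronic energy above the minimum at the reactant end of the path at B3LYP-D3(BJ)/def2-SVP in the gas phase came out 34.9 kcal/mol too low.

Where does the saddle point lie within the stretch? The calculation places it as follows: the transition state comes at 63% of the stretch of the path in which the bonds change. On its character, the blind forecast that the transition state would be late does not hold: judged by how far the bond changes have come, the transition state is central.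

How do the two bond changes relate along the path? The calculation finds that C4-C2 is half changed at 52% of the stretch of the path in which the bonds change, and that C2-O3 is half changed at 61% of that stretch. On the sequence, the blind forecast that C4-C2 would change before C2-O3 along the path has the numbers leaning in its favour: they put C4-C2 ahead, though not by enough on every measure for a firm call. On the number of stages, the forecast that the path would run in one stage holds: along the path the bonds change in one stage.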